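`c1cc(-c2c(C(C[CH2:3][C@H:1]3[CH2:7][CH2:4][CH2:6][NH:2][CH2:8]3)=O)cccc2)ccc1`

Two benzene rings joined by a single bond form a biaryl unit; one of them carries, beside that bond, a ketone carbonyl, and from the carbonyl a chain of two methylene groups, ending in C3, runs to C1 of a piperidine ring.

`c1cc(-c2c(C(C[CH2:3][C@H:1]3[CH2:7][CH2:4][CH2:6][NH:2][CH2:8]3)=O)cccc2)ccc1`

The moving part is the piperidine ring itself, C1-C8-N2-C6-C4-C7, with N2 bonded to C8 and C6 and bearing H2. No bond forms or breaks: this is a piperidine ring moving out of its chair. The chair is the one in which C3 on C1 is axial and H2 on N2 is axial. A chair with an axial group need not be the lower of the ring's two chairs. Both geometries and energies were produced by the neural network potential OrbMol v2.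

The forecast began from the crowding in this chair: the forecaster saw C3 and H2 on one face across C8, with gauche contacts at C3 eased only by the small hydrogen on nitrogen, and judged the start strained against the best chair. It took the all-carbon parent ring as its yardstick for both the barrier and the twist-boat, and reasoned that the shorter bonds and easier torsions at nitrogen trimmed those values a little. A strained start, and a twist form able to swing C3 into a less crowded, isoclinal position, seemed to lower both further. Against this, it allowed that a weak contact between H2 and the carbonyl oxygen or the aromatic face might be partly lost on the way, adding a little energy back. The remote biaryl unit was taken to contribute mainly dispersion, which changed little. The forecaster settled on a barrier slightly below that of the parent and a moderately uphill twist-boat.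

From the chair the ring moves to a twist-boat. The total of the bond angles around N2 moves from about 335° through 330° at the saddle to about 330°. The potential approximates ωB97M-V in def2-TZVPD. The total pucker of the ring is 0.51 Å in the chair, 0.54 Å at the saddle point and 0.74 Å in the twist-boat. Energies are gas-phase electronic energy, measured from the starting minimum. The path crosses a barrier of 7.2 kcal/mol. The path began from a single starting conformer. For the barrier the forecast was 9.6 kcal/mol, 2.4 kcal/mol too high. Counted from the start, the final form is 2.0 kcal/mol higher. The guess of 4.6 kcal/mol for the end minus the start came out 2.6 kcal/mol too high. The twist-boat faces a return barrier of 5.2 kcal/mol. This is the first leg of a ring inversion; the way on to the other chair was not computed.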